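Seeing `C=[C:7](C)[C:3](=O)[O:9][CH:5](O)[OH:4]` fall apart into `[O:4]=[CH:5]O`, `C=[CH:7]C` and `O=[C:3]=[O:9]`, the forecaster pictured one closed loop of reacting atoms. Note to self on what the drawing alone says. H4 sits on O4, O4 on C5, C5 on O9, O9 on C3, C3 on C7. H4 has to end up on C7, so the new bond C7-H4 forms and the chain closes on itself. O4-H4 breaks, C5-O9 breaks, C3-C7 breaks. C5-O4 rises to a double bond in the acid fragment, and C3-O9 rises to a double bond in the triatomic fragment. The labelled version, to keep the numbering straight: `C=[C:7](C)[C:3](=O)[O:9][CH:5](O)[OH:4]>>O[CH:5]=[O:4].C=[CH:7]C.O=[C:3]=[O:9]`.

Now the forecast, condensed. The forecaster reasoned that three bonds breaking against one forming would make a heavy load for a single event. It thought the starting ester was stable, and it reasoned that nothing nearby would help the fragmentation along. The forecaster assumed some push from the lone pairs of the two hydroxyl oxygens on C5 into the leaving bond to O9, and it thought the methyl group on C7 would help mildly. The barrier was therefore expected to be demanding. For the geometry, the forecaster pictured the moving hydrogen roughly midway between O4 and C7, so that the bond to O4 should be stretched accordingly. The bond from C5 to O9 was expected to be clearly elongated but still short of cleaved. The forecaster concluded that all bonds would be changed to like degrees, so the saddle point should lie in the middle of the path.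

On to the calculation, geometry to begin with. In the optimised saddle point the reacting atoms form a ring of six atoms. The hydrogen starts from O4-H4 at 0.97 Å at the reactant end of the path. At the saddle point the structure has O4-H4 at 1.28 Å at the transition state and C7-H4 at 1.33 Å. For the stretched hydroxyl bond, the forecast of 1.25 Å for O4-H4 was 0.03 Å too short, which counts as a hit.

Next the ester-side oxygen. The minimum shows C5-O9 at 1.48 Å at the reactant end of the path, and the saddle point has C5-O9 at 2.17 Å at the transition state. The forecast of 1.95 Å for C5-O9 was 0.22 Å too short. For completeness, the carbon-carbon bond goes from C3-C7 at 1.49 Å at the reactant end of the path to C3-C7 at 1.68 Å at the transition state.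

How far has each bond come? A convention before anything else: charges are IAO charges and bond orders are Wiberg bond orders in the IAO basis. The leaving bond is worth noting, because the bond order of C5-O9 at the transition state, 0.19, is smaller than that of C3-C7, 0.70. In terms of progress, C5-O9 has made 76% of its change in bond order at the transition state, whereas C3-C7 has made 30% of its change in bond order. That is more uneven than the forecaster's guess that all bonds would be changed to like degrees. For the hydrogen, O4-H4 has made 58% of its change in bond order and C7-H4 has made 45% of its change in bond order. The two bonds heading toward carbonyls appear as C5-O4 with a bond order of 1.47 and C3-O9 with a bond order of 1.45. Sequence along the path: along the path C3-C7 lags behind C5-O9, and the path has a single stage. Charges I want to remember are those of O9, from O9 with a charge of -0.38 e at the reactant end of the path to O9 with a charge of -0.55 e at the transition state, and of C7, from C7 with a charge of -0.02 e at the reactant end of the path to C7 with a charge of -0.14 e at the transition state. Averaging over the ring, the four forming and breaking bonds have made 52% of their change in bond order on average. On where the saddle point sits, the blind forecast that the transition state would be central holds: the transition state is central.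

Finally the energies. Convention: what follows is electronic energy at B3LYP-D3(BJ)/def2-SVP in the gas phase wherever nothing else is named, with each barrier counted from the minimum at the reactant end of the path. The fragmentation comes with a -9.1 kcal/mol reaction energy in electronic energy between the minima at the two ends of the path at B3LYP-D3(BJ)/def2-SVP in the gas phase. Single points on the same structures give a barrier of 60.7 kcal/mol in electronic energy above the minimum at the reactant end of the path at M06-2X/def2-TZVP//B3LYP-D3(BJ)/def2-SVP in the gas phase. The other functional yields a barrier of 58.3 kcal/mol in electronic energy above the minimum at the reactant end of the path at ωB97M-V/def2-TZVP//B3LYP-D3(BJ)/def2-SVP in the gas phase. At the level of the geometries the climb is a barrier of 51.9 kcal/mol in electronic energy above the minimum at the reactant end of the path at B3LYP-D3(BJ)/def2-SVP in the gas phase. Against that number, the blind forecast of 48.0 kcal/mol for the barrier in electronic energy above the minimum at the reactant end of the path at B3LYP-D3(BJ)/def2-SVP in the gas phase was 3.9 kcal/mol too low.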